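`C[S@:7](=[O:1])[CH:5]1CC(C#N)(C#N)[CH2:3]1`

We have to make H3-O1 and break H3-C3 and C5-S7, and the reaction on the board is `C[S@:7](=[O:1])[CH:5]1CC(C#N)(C#N)[CH2:3]1>>C[S:7][OH:1].N#CC1(C#N)C[CH:5]=[CH:3]1`. Let us read the left side slowly. The reactant, `C[S@:7](=[O:1])[CH:5]1CC(C#N)(C#N)[CH2:3]1`, has a four-membered ring of carbon atoms. C3 and C5 are neighbours in that ring. The ring carbon with the two cyano groups is bonded to C3, and the methylene carbon of the ring is bonded to C5. S7 is bonded to C5, to a methyl group and to O1. C3 carries two hydrogens, and H3 is one of them.

Now the right side, where we find two molecules. In `C[S:7][OH:1]`, S7 carries the methyl group and O1, S7-O1 drops to a single bond, and O1 carries the former H3. In `N#CC1(C#N)C[CH:5]=[CH:3]1`, the ring and both cyano groups are still there, and C3-C5 rises to a double bond. On the left C3 carries two hydrogens and C5 one; on the right each of them carries one. So H3 has to move from C3 to O1, and S7 has to part from C5.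

The step drawn here, read from left to right, is a sulfoxide syn elimination.

That gives us three bonds to follow along the path, and we agree on our terms here. For the numbers, energies are given in electronic energy at B3LYP-D3(BJ)/def2-SVP in the gas phase and a barrier is counted from the minimum at the reactant end of the path, unless something else is named. For the bonds, by bond order is meant the Wiberg bond order in the IAO basis, by charge the IAO charge. As for the path itself, the path has a single stage.

Where does the transition state lie in the stretch we care about? The transition state is reached at 43% of the stretch of the path in which the bonds change. We turn to H3 and S7 at that point: once 43% of the stretch of the path in which the bonds change lies behind, the electronic energy at B3LYP-D3(BJ)/def2-SVP in the gas phase has come to 26.6 kcal/mol above the minimum at the reactant end of the path; H3-O1 measures 1.19 Å (bond order 0.49), H3-C3 measures 1.42 Å (0.39), C5-S7 measures 2.33 Å (0.45). The climb comes out in the calculation as a barrier of 26.6 kcal/mol at B3LYP-D3(BJ)/def2-SVP in the gas phase, in electronic energy, above the minimum at the reactant end of the path. Next to it we set a barrier of 38.2 kcal/mol at ωB97M-V/def2-TZVP//B3LYP-D3(BJ)/def2-SVP in the gas phase, in electronic energy, above the minimum at the reactant end of the path.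

How far along is this transition state, judged by its bonds? Early or late is judged here by the bond orders: on average the three forming and breaking bonds have come 55% of their way at the transition state (early under 40%, late over 60%), which makes it central; the place on the way, in per cent of the stretch, is a second measure. Which has come further at the transition state, H3-C3 or H3-O1? At the transition state, H3-C3 and H3-O1 are about equally far along. And along the path, do these two bonds change one after the other, or together? Along the path H3-C3 and H3-O1 change together. Where does each of them reach its midpoint? H3-C3 is half changed at 41% of the stretch of the path in which the bonds change, and H3-O1 is half changed at 42% of that stretch. And where does C5-S7 reach its midpoint? C5-S7 is half changed at 44% of that stretch.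

Then we come back to O1, C3 and S7 on the far side of the saddle point: once 76% of the stretch of the path in which the bonds change lies behind, the electronic energy at B3LYP-D3(BJ)/def2-SVP in the gas phase has come to 18.6 kcal/mol above the minimum at the reactant end of the path; H3-O1 measures 0.99 Å (bond order 0.78), H3-C3 measures 1.86 Å (0.09), C5-S7 measures 2.62 Å (0.16). The path goes on beyond the point at 76% of that stretch: the energy there is still 5.9 kcal/mol above the minimum at the product end of the path. For the step as drawn, the calculation has a 12.7 kcal/mol reaction energy at B3LYP-D3(BJ)/def2-SVP in the gas phase, in electronic energy, between the minima at the two ends of the path. A basis as small as def2-SVP describes oxidised sulfur poorly. This step's reaction energy is better taken from ωB97M-V/def2-TZVP, which on the same geometries gives +22.0 kcal/mol.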